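On seeing `NCC[C@@H](C(N[C@@H]([C@@]([NH2+:1]CCC)([O-:4])OCC(F)(F)F)CN)=O)N.c1[nH:3][c:5](ccc1)=[O:9]>>N([C@@H]([C@]([NH:1]CCC)(OCC(F)(F)F)[OH:4])CN)C([C@H](CCN)N)=O.c1ccc[c:5]([n:3]1)[OH:9]`, the forecaster thought that a species with ammonium and alkoxide centres side by side should be very high in energy.

The step is a proton relay via 2-pyridone which converts a zwitterionic tetrahedral adduct into the neutral one.

What do the drawn structures show? The substrate carries a positive charge on N1 and a negative charge on O4. The pyridone is neutral, with H3 on the ring nitrogen N3 and O9 double-bonded to C5. Its ring has six atoms. Both products are neutral: O4 bears the former H3, and O9 bears the former H1. Two bonds form, O4-H3 and H1-O9, and two break, N1-H1 and N3-H3.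

How high should the barrier be? The forecaster reasoned that removing the charge separation should be strongly downhill. The trifluoroethoxy group was thought to weaken the alkoxide somewhat. The forecaster argued that the cost of forming the less favoured tautomer of the pyridone should be small beside that gain. Nearby amine and amide hydrogens should stabilise the alkoxide a little, which would keep the barrier from vanishing. The forecaster concluded that the barrier should be low.

How far should the two breaking bonds stretch at the saddle point? The forecaster reasoned that the alkoxide should be the strongest driving force, so H3 should have moved further than H1. It expected N3-H3 to be clearly stretched. It pictured O9 pulling on H1 once the ring gained pyridonate character. It expected N1-H1 to be only moderately stretched beyond a normal ammonium bond.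

Now to the calculation. Both geometries and energies come from a neural network potential, OrbMol v2. In what comes next, barriers start from the starting minimum, as gas-phase electronic energy, if nothing else is said; at the start of the path the molecules form one complex.

How much energy separates the two sides, and how high does the barrier lie? The calculation shows a -1.4 kcal/mol reaction energy, from the first minimum to the last, the products lying together as one complex. At this level, and from complex to complex, the reaction is less downhill than the forecaster expected. The step itself has a barrier of 4.1 kcal/mol. The blind guess of 3.0 kcal/mol for the barrier lay 1.1 kcal/mol too low. The path was followed from a single initial conformer.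

What do the two forming bonds look like? H1-O9 in the transition state, 1.52 Å, is longer than O4-H3, 1.14 Å. Next come O4-H3 measuring 0.99 Å at the path's end and H1-O9 measuring 1.00 Å at the product end. For the electronic picture of these bonds, GFN2-xTB yielded the bond orders, of Wiberg's kind. The saddle point has O4-H3 with a bond order of 0.50 at the transition state and H1-O9 with a bond order of 0.17. The ring adds O9-C5 with a bond order of 1.39.

What of the bond at N1? The optimised structures give N1-H1 with a bond order of 0.72. Its lengths are N1-H1 measuring 1.04 Å at the path's reactant end and N1-H1 measuring 1.09 Å at the saddle. The guess of 1.20 Å for N1-H1 proved 0.11 Å too long.

And the bond at the ring nitrogen? The computed structures give N3-H3 with a bond order of 0.36. Its lengths are N3-H3 measuring 1.05 Å at the start of the path and N3-H3 measuring 1.35 Å at the saddle point. The forecast of 1.40 Å for N3-H3 lay 0.05 Å too long. The potential approximates ωB97M-V with def2-TZVPD. The energy of the saddle point was lowered by three tenths of a kcal/mol, a shift fitted to DFT on like steps.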